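`C[C:5](C)=[C:7](N)[C:2](=[O:3])[NH2:4]`

C5-N4 has to be made and C2-N4 has to be broken in `C[C:5](C)=[C:7](N)[C:2](=[O:3])[NH2:4]>>C[C:5](C)([C:7](N)=[C:2]=[O:3])[NH2:4]`.

The bonds that change in this step: a carbon-nitrogen bond forms, a carbon-nitrogen bond breaks, a carbon-carbon single bond becomes a double bond and a carbon-carbon double bond becomes a single bond; the members of its class, steps that start from one molecule, drawn from two public data sets and recomputed here, share this pattern. Of a structure only the changing bonds, and which of them have an atom in common, decide on membership; 9 non-hydrogen atoms is the largest member's size.

What is the reactant? It is one neutral molecule, a primary amide. Its carbonyl carbon, C2, holds O3 by a double bond and N4 by a single bond, and N4 carries two hydrogens. The third neighbour of C2 is C7, one end of the carbon-carbon double bond C7-C5.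

What sits at the two ends of that double bond? C7 bears an amino group besides its bond to C2. C5 bears two methyl groups and has no hydrogen.

Between which atoms does N4 change partner? It exchanges C2 for C5, two carbons that are both bonded to C7.

What shape do the reacting atoms take at the saddle point? There, four of the five labelled atoms form a ring, and the fifth lies outside it.

What is new in the product? C7-C5 drops to a single bond and C2-C7 rises to a double bond. The product is a ketene: C2 now has two neighbours, C7 and O3, each held by a double bond, and C5 is a saturated carbon bearing N4 as an amino group.

Both barriers count from the minimum at the reactant end of the path, at B3LYP-D3(BJ)/def2-SVP in the gas phase, with geometries and harmonic frequencies of that level; in this class one molecule passes through the saddle point. The zero-point energy is the vibrational energy left at absolute zero; the saddle point's share less the starting point's is added to the electronic barrier. -1.4 kcal/mol: that is the correction of this step, whose barrier is 61.5 kcal/mol in electronic energy and 60.1 kcal/mol with zero-point energy. Counted over 165 of the class's steps, the correction has a median of -1.8 kcal/mol; the middle four fifths reach from -2.9 kcal/mol to -1.1 kcal/mol; the step told here lies inside that range. With 1.8 kcal/mol taken off, the electronic barrier met the barrier with zero-point energy within 1.1 kcal/mol in at least four of five counted steps; the same serves for a further step of the class. Here: 59.7 kcal/mol with the median correction, 60.1 kcal/mol by the calculation: 0.4 kcal/mol apart, inside the margin.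

How often such an estimate holds was counted on some computed cases of the class; for further cases it may hold less often.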